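Reading `C1CC1[NH2+:8][BH3-:5].CC(C)(Cl)[CH:2]=[O:7]>>C1CC1[NH:8][BH2:5].CC(C)(Cl)[CH2:2][OH:7]` from the left, the cyclopropyl ring stands on N8, and N8 also carries H8, one further hydrogen and the boron B5. B5 holds H5 and two further hydrogens. This molecule is the borane complex of cyclopropylamine, drawn with a formal plus charge on N8 and a formal minus charge on B5. The other molecule is an aldehyde. Its formyl carbon C2 carries one hydrogen and the double bond to O7, and the neighbour of C2 is a saturated carbon with a chlorine atom and two methyl groups on it. Two hydrogens move in this step. H8 leaves nitrogen as H8-N8 breaks and goes to oxygen, where H8-O7 forms. H5 leaves boron as B5-H5 breaks and goes to the formyl carbon, where H5-C2 forms. C2-O7 drops to a single bond. What comes out is an alcohol with a new hydroxyl group at O7 and a new methylene group at C2, beside an aminoborane in which N8 and B5 carry no formal charge.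

The numbers of 41 reactions of our own computing, each, as drawn, a transfer of two hydrogens from an amine borane to a carbonyl group, stand together on a card (a summary in numbers, counted over reactions of one class) of this reaction's class; these reactions all pair ammonia borane with an aldehyde whose formyl group stands on a saturated carbon, or a ketone, or an amine borane with formaldehyde, an aldehyde whose formyl group stands on a saturated carbon, or a ketone; they have 8 to 11 non-hydrogen atoms in all. Energies are electronic energies at ωB97M-V/def2-TZVP//B3LYP-D3(BJ)/def2-SVP in the gas phase; a barrier counts from the separated molecules. Half of the card's barriers lie under 3.4 kcal/mol, half over it; the middle eight tenths reach from 1.3 kcal/mol to 7.8 kcal/mol. Tried on its own members, each left out in turn, the median of the others misses the calculated barrier by 2.3 kcal/mol on the mean; 46% of these estimates lie within two kcal/mol. For this reaction, left out of the count, the card says 3.6 kcal/mol. Computed, this reaction's barrier comes to 1.5 kcal/mol. This reaction's barrier falls inside the span of eight of ten of the card's barriers. The estimate missed by 2.1 kcal/mol, too high; that is about as large as the card's mean error of 2.3 kcal/mol. At the saddle point, for H8-O7 eight of ten of the card's reactions have 1.31 Å to 1.44 Å, the card estimates 1.38 Å, and the calculation gives 1.47 Å; for H5-C2 eight of ten of the card's reactions have 1.37 Å to 1.42 Å, the card estimates 1.40 Å, and the calculation gives 1.40 Å; for H8-N8 eight of ten of the card's reactions have 1.11 Å to 1.18 Å, the card estimates 1.14 Å, and the calculation gives 1.10 Å; for B5-H5 eight of ten of the card's reactions have 1.35 Å to 1.38 Å, the card estimates 1.36 Å, and the calculation gives 1.35 Å.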